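Here is the step. `[Au+:3]<-1(<-[P:4](C(C)C)(C(C)C)C(C)C)<-[C:2](#[C:1]1c1c([OH:5])c([C@H](CC[C@@H]2CO2)C)ccc1C)C>>[Au:3](<-[P:4](C(C)C)(C(C)C)C(C)C)[c:1]1c2c([oH+:5][c:2]1C)c([C@@H](C)CC[C@H]1OC1)ccc2C`. I start at the epoxide, at the tip of the side chain. I follow its methylene groups to a carbon with a methyl, and that carbon sits on the benzene ring. Beside it on the ring is the hydroxyl, O5. The next ring carbon holds C1 of the alkyne, and a ring methyl sits on the carbon after that. C2 carries a methyl. Then I reach the metal, Au3, on C1 and C2. Arrows mark ligand atoms that lend electrons to the metal, and neighbouring carbons with arrows are held side-on as one unit. Behind both geometries and energies stands OrbMol v2, which is a neural network potential. In the starting complex Au3 bears triisopropylphosphine. The step is the closure of a five-membered ring by a neighbouring heteroatom on a gold-bound alkyne. In the drawing C2-O5 forms while Au3-C2 breaks. The other steps of the cycle were not computed. The whole is a cation with one charge, taken without a counterion.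

The forecaster had the structures, the type of step, the method and a remark on the start, and no number. The forecaster took the trialkylphosphine as a strong, bulky donor that tamed the acidity of the gold yet stabilised the vinyl gold forming at C1. It judged the side-on complex somewhat unsymmetrical, with the aryl group twisted and flanked by the hydroxyl and a ring methyl. It reasoned that for O5 to reach C2, gold had to slip toward C1, stretching Au3-C2 well beyond its starting value. It expected the methyl on C2 to help by stabilising positive charge there, while it took the phenolic oxygen as a modest nucleophile and reasoned that the closure had to bend the alkyne within a rigid frame, so it judged the barrier moderate and the saddle point fairly central. The remote epoxide seemed to matter little. In the product, it weighed a strong carbon-oxygen bond, an aromatic furan ring and a firm gold-carbon bond against a very acidic oxonium, with no base to take the proton from O5, and it judged that these effects nearly cancelled, leaving the step slightly endothermic.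

Now the result. I look at the gold first. Au3-C2 is 2.30 Å in the first minimum, 2.89 Å in the transition structure and 3.01 Å in the second minimum. The forecast of 2.65 Å for Au3-C2 at the transition state ended up 0.24 Å too short. Then I turn to O5. C2-O5 is 1.85 Å at the saddle and 1.54 Å in the second minimum. The guess for C2-O5 in the transition state, 1.95 Å, ended up 0.10 Å too long. I check the alkyne carbons. Au3-C1 passes from 2.31 Å through 2.10 Å in the transition state to 2.08 Å. C1-C2 goes from 1.22 Å through 1.29 Å in the transition structure to 1.32 Å. The angle Au3-C1-C2 runs from 74° in the first minimum to 115° at the saddle and to 123° in the second minimum. Energies come next. OrbMol v2 was fitted to ωB97M-V/def2-TZVPD, and a small network trained at this level on like steps corrected its electronic energies. Zero-point energy is left out of the electronic energies. Gas-phase electronic energy is meant, measured from the first minimum. I read an activation barrier of 25.7 kcal/mol. The barrier rests on a single initial conformer. For the barrier the forecast stood at 14.0 kcal/mol, 11.7 kcal/mol too low. The step ends 23.3 kcal/mol above its start. For the end minus the start the guess stood at 2.0 kcal/mol, 21.3 kcal/mol too low. That leaves a return barrier of 2.4 kcal/mol. With zero-point energy the reverse barrier lies under one kcal/mol. One barrier of the step, forward or back, lies near the method's error.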